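What does the step `CC/[CH:5]=[CH:7]/[CH2:3][B:9](CC)CC>>CC[C@H:5]([CH:7]=[CH2:3])[B:9](CC)CC` make and break, and what stands at its reacting atoms on each side? B9-C5 has to be made and B9-C3 has to be broken. The step drawn here, read from left to right, is a 1,3-borotropic shift of an allylboron compound. The reactant, `CC/[CH:5]=[CH:7]/[CH2:3][B:9](CC)CC`, is a neutral borane in which B9 carries two ethyl groups and a chain of five carbons, attached through C3. C3 is a methylene carbon bonded to B9 and C7. C7 bears one hydrogen and holds a double bond to C5, drawn trans. C5 bears one hydrogen and the ethyl group that ends the chain. The product, `CC[C@H:5]([CH:7]=[CH2:3])[B:9](CC)CC`, is also a neutral borane, in which B9 is bonded to C5 and to two ethyl groups. C5 now carries four different substituents: one hydrogen, the ethyl group, B9 and C7. It is drawn as a stereocentre with a defined configuration. C3 has become a terminal methylene carbon with no bond to boron. In the new chain, C3-C7 rises to a double bond and C7-C5 drops to a single bond. C7 bears one hydrogen on both sides of the arrow. Only the level of the energy changes: the geometries are those of B3LYP-D3(BJ)/def2-SVP; a reaction energy is the difference between the reactant and the product, each at its lowest located minimum; electronic energies in the gas phase are used throughout. For this step the calculation gives a reaction energy of 6.1 kcal/mol at B3LYP/def2-SVP and of 3.3 kcal/mol at B3LYP-D3(BJ)/def2-SVP: the reaction energy shifts by -2.8 kcal/mol. In this class, with 211 steps counted, the same change of level shifts the reaction energy by -1.9 kcal/mol in the median, by -2.9 kcal/mol to -0.8 kcal/mol in eight of ten; this step, one of those counted, lies inside that span. With a further step of this class in hand, the class's rule gives its reaction energy at B3LYP-D3(BJ)/def2-SVP as the one at B3LYP/def2-SVP less 1.9 kcal/mol, with a margin of 1.1 kcal/mol (how far the span above reaches from its median); it is the shift's spread that the margin measures: how near either level comes to the true value is another matter. Applied to this step, the rule turns 6.1 kcal/mol into 4.2 kcal/mol (less 1.9 kcal/mol); the calculation at B3LYP-D3(BJ)/def2-SVP has 3.3 kcal/mol, 0.9 kcal/mol away, inside the margin.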